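How much does the barrier of this step depend on the level of theory?

Let us begin with the groups, in the step as drawn: `C[C:2](C)([C:3](=O)O)[C@H:5](C)N>>C[C:2](C)=[C:5](C)N.O=[CH:3]O`. C2 carries two methyl groups and is bonded to C3, the carbon of the acid group, with its doubly bonded oxygen and its hydroxyl group. Next to C2 stands C5, which carries a methyl group, an amino group and the hydrogen H5.

Now compare the two sides. H5 has left C5 and sits on C3, and C3 has left C2. The bonds C5-H5 and C2-C3 break, the new bond C3-H5 forms, and C2-C5 rises to a double bond. At the saddle point the reacting atoms form a ring of four atoms.

The saddle point and the minima on both sides were optimised at B3LYP-D3(BJ)/def2-SVP in the gas phase. Every other level named below is a single point on those structures. That leaves three questions. How high is the saddle point? What do the other levels give for it? How far does each of them stand from the value at the geometry's own level?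

As a convention, energies are given in electronic energy at B3LYP-D3(BJ)/def2-SVP in the gas phase, unless something else is named, and a barrier is counted from the minimum at the reactant end of the path. The climb to the saddle point comes out as a 65.7 kcal/mol barrier in electronic energy above the minimum at the reactant end of the path at B3LYP-D3(BJ)/def2-SVP in the gas phase. The first single point brings a 65.8 kcal/mol barrier in electronic energy above the minimum at the reactant end of the path at B3LYP/def2-SVP//B3LYP-D3(BJ)/def2-SVP in the gas phase. Next comes a 70.6 kcal/mol barrier in electronic energy above the minimum at the reactant end of the path at M06-2X/def2-TZVP//B3LYP-D3(BJ)/def2-SVP in the gas phase. The last single point gives a 69.4 kcal/mol barrier in electronic energy above the minimum at the reactant end of the path at ωB97M-V/def2-TZVP//B3LYP-D3(BJ)/def2-SVP in the gas phase.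

What about the two ends of the path? In the same order of levels, the calculation has a 16.3 kcal/mol reaction energy in electronic energy between the minima at the two ends of the path at B3LYP-D3(BJ)/def2-SVP in the gas phase. Beside it stands a 15.1 kcal/mol reaction energy in electronic energy between the minima at the two ends of the path at B3LYP/def2-SVP//B3LYP-D3(BJ)/def2-SVP in the gas phase. Then comes an 18.3 kcal/mol reaction energy in electronic energy between the minima at the two ends of the path at M06-2X/def2-TZVP//B3LYP-D3(BJ)/def2-SVP in the gas phase, and then a 19.6 kcal/mol reaction energy in electronic energy between the minima at the two ends of the path at ωB97M-V/def2-TZVP//B3LYP-D3(BJ)/def2-SVP in the gas phase.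

Back to the barrier, and to the shifts against the level at which the geometries were optimised. Start with the dispersion term: at B3LYP-D3(BJ)/def2-SVP, in electronic energy, the D3(BJ) dispersion term moves the barrier, counted from the minimum at the reactant end of the path, by 0.1 kcal/mol, which counts as about the same. For the next level in line, in electronic energy in the gas phase, the change from B3LYP-D3(BJ)/def2-SVP to M06-2X/def2-TZVP//B3LYP-D3(BJ)/def2-SVP raises the barrier, counted from the minimum at the reactant end of the path, by 5.0 kcal/mol. And for the last one, in electronic energy in the gas phase, the change from B3LYP-D3(BJ)/def2-SVP to ωB97M-V/def2-TZVP//B3LYP-D3(BJ)/def2-SVP raises the barrier, counted from the minimum at the reactant end of the path, by 3.7 kcal/mol.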